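`CC1(C)C[C@H:2]2[N:6]=[N:5][C@:9]1(C)[N:3]=[N:8]2`

Let us start at the two bridgehead carbons of the drawing. C9 carries a methyl group, and its neighbour in the carbon bridge is a carbon with two methyl groups of its own. C2 carries a single hydrogen, and its neighbour in that bridge is a methylene. Two further bridges link C9 and C2, each made of two nitrogens: N5 and N6 on one side, N3 and N8 on the other. C9 is bonded to N5 and N3, and C2 is bonded to N6 and N8. Here is the step on the board: `CC1(C)C[C@H:2]2[N:6]=[N:5][C@:9]1(C)[N:3]=[N:8]2>>CC1(C)C[CH:2]=[N:6][N:5]=[C:9]1C.[N:8]#[N:3]`.

As drawn, from left to right, this step is a retro-Diels-Alder loss of dinitrogen from the bicyclic adduct of an azine and an alkene.

Let us read the two sides against each other. C9-N3 and N8-C2 break, so the unit N3-N8 leaves as dinitrogen. C9-N5 rises to a double bond, C2-N6 rises to a double bond, N3-N8 rises to a triple bond, and N6-N5 drops to a single bond. C2 keeps its hydrogen, C9 keeps its methyl group, and the carbon bridge stays in the ring that remains.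

What would a chemist make of this from the structures alone? The forecaster reasoned that the great stability of the departing dinitrogen would make the step strongly exothermic. It expected an early transition state, with the two breaking bonds only modestly stretched. It reasoned that the barrier should be low for a bond-breaking step, since the azo bridge would be primed to leave. The forecaster argued that the more substituted C9 should better carry the electron deficiency or radical character developing at it. C9-N3 should therefore stretch first, and N8-C2 should lag. The forecaster assumed that both bonds would go in one motion through a single transition state, with no intermediate on the way.

Now we walk the path from the reactant end, and we need two agreements on the board. Energies are given in electronic energy at B3LYP-D3(BJ)/def2-SVP in the gas phase, unless something else is named, and a barrier is counted from the minimum at the reactant end of the path. Also, by bond order is meant the Wiberg bond order in the IAO basis. Let us keep our eyes on two distances as we go, C9 to N3 and C2 to N8, and write the bond order next to each one, with the energy beside them. Here is our opening point for those two distances. At 5% of the stretch of the path in which the bonds change the electronic energy at B3LYP-D3(BJ)/def2-SVP in the gas phase is 2.7 kcal/mol above the minimum at the reactant end of the path, with C9-N3 at 1.58 Å (bond order 0.86), N8-C2 at 1.55 Å (0.89).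

The next thing to locate is the top of the climb. Where does the transition state lie? The transition state comes at 30% of the stretch of the path in which the bonds change. What do our two distances look like at that spot? At 30% of the stretch of the path in which the bonds change the electronic energy at B3LYP-D3(BJ)/def2-SVP in the gas phase is 9.8 kcal/mol above the minimum at the reactant end of the path, with C9-N3 at 1.83 Å (bond order 0.55), N8-C2 at 1.80 Å (0.57). At the transition state, C9-N3 and N8-C2 are about equally far along.

Now we can put a height on the saddle point. The climb to it comes out as a barrier in electronic energy above the minimum at the reactant end of the path at B3LYP-D3(BJ)/def2-SVP in the gas phase that comes to 9.8 kcal/mol. Beside it we write a barrier in electronic energy above the minimum at the reactant end of the path at ωB97M-V/def2-TZVP//B3LYP-D3(BJ)/def2-SVP in the gas phase that comes to 12.6 kcal/mol. As for the height of the saddle, the blind forecast of 15.0 kcal/mol for the barrier in electronic energy above the minimum at the reactant end of the path at B3LYP-D3(BJ)/def2-SVP in the gas phase was 5.2 kcal/mol too high. The blind forecast that the transition state would be early does not hold: judged by how far the bond changes have come, the transition state is central.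

Let us take the two breaking bonds one at a time and mark on the board where each reaches its midpoint. Turning to the sequence of the two breaks, C9-N3 is half changed at 34% of the stretch of the path in which the bonds change, and N8-C2 is half changed at 35% of that stretch. The blind forecast that C9-N3 would change before N8-C2 along the path does not hold: along the path C9-N3 and N8-C2 change together. For the shape of the whole path, the forecast that the path would run in one stage holds: the path runs in one stage.

Now we cross to the far side of the saddle and read the same two distances at the last point we put on the board. At 99% of the stretch of the path in which the bonds change the electronic energy at B3LYP-D3(BJ)/def2-SVP in the gas phase is 20.1 kcal/mol below the minimum at the reactant end of the path, with C9-N3 at 2.43 Å (bond order 0.05), N8-C2 at 2.50 Å (0.05). At 99% of that stretch the path is not yet at its end: the energy there lies 15.3 kcal/mol above the minimum at the product end of the path. For the whole step the calculation has a -35.4 kcal/mol reaction energy in electronic energy between the minima at the two ends of the path at B3LYP-D3(BJ)/def2-SVP in the gas phase.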